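`C[n:5]1[n:3][n:9][c:4](-c2ccc(-c3ccc(Cl)cc3)cc2)[n:6]1`

Which bonds change when this tetrazole gives off dinitrogen, what barrier does the step have in two kinds of calculation, and what should be allowed for on a next step of its class?

A methyl group sits on N5 and an aryl group on C4, the two substituents of the ring in the reaction `C[n:5]1[n:3][n:9][c:4](-c2ccc(-c3ccc(Cl)cc3)cc2)[n:6]1>>C[N-:5][N+:6]#[C:4]c1ccc(-c2ccc(Cl)cc2)cc1.[N:3]#[N:9]`. As drawn, from left to right, this step is a loss of dinitrogen from a 2,5-disubstituted tetrazole to a nitrile imine.

The aryl group on C4 is a benzene ring that carries a second benzene ring at its para position, and that second ring bears a chlorine atom para to the link between the two. The ring of the reactant has five members, four nitrogen atoms and one carbon atom, and runs from N5 through N3, N9, C4 and N6 back to N5. N3, N9 and N6 carry no group. N5, the nitrogen with the methyl group, has N3 on one side and N6 on the other. C4, the carbon with the aryl group, has N9 on one side and N6 on the other.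

Two ring bonds break in this step: C4-N9 and N5-N3. These are the two bonds that tie the pair N3 and N9 to the rest of the ring, and with both of them broken that pair leaves as dinitrogen, with N3-N9 drawn as a triple bond. The organic product is an open chain. New in it is the triple bond drawn in C4-N6, with a positive formal charge on N6 and a negative formal charge on N5. C4 still bears the aryl group and N5 the methyl group, and no bond within either group changes.

Barriers from the reactant at its lowest located minimum, in electronic energy, in the gas phase, on geometries optimised at B3LYP-D3(BJ)/def2-SVP. At B3LYP-D3(BJ)/def2-SVP this step's barrier is 44.0 kcal/mol, at B3LYP-D3(BJ)/def2-TZVP 40.4 kcal/mol: a move by -3.6 kcal/mol. Over 171 steps of the class, computed alike, that change has a median of -3.5 kcal/mol; its middle eight tenths run from -3.8 kcal/mol to -3.1 kcal/mol: this step lies inside that span. A next step of this class computed alike: its barrier at B3LYP-D3(BJ)/def2-SVP plus the class's median, give or take 0.4 kcal/mol, is what to expect at B3LYP-D3(BJ)/def2-TZVP: it held in eight of ten or more of these steps. For this step too the sum came within the allowance: 40.5 kcal/mol, 0.1 kcal/mol from its barrier at B3LYP-D3(BJ)/def2-TZVP; with nothing added the two barriers lie 3.6 kcal/mol apart; this step is one of the 171 steps counted.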